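The step as drawn is `CC(=O)OC[N+:9]([CH-:4][CH:3]=[CH2:8])=[CH2:7]>>CC(=O)OC[N:9]1[CH:4]=[CH:3][CH2:8][CH2:7]1`. N9 carries an acetoxymethyl group and stands directly beside C7, one of the two carbons that join. C7 bears two hydrogens and is otherwise bound only to N9. The other joining carbon, C8, also bears two hydrogens and is the end carbon of the vinyl group on C4. As drawn, from left to right, this step is a 1,5-electrocyclisation of a C-vinyl azomethine ylide.

What is the molecule on the left? It is an open chain with two formal charges: plus on N9 and minus on C4. N9 is double-bonded to C7 and single-bonded to C4. C4, which bears one hydrogen, is singly bonded to C3, and C3 is double-bonded to C8.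

What is the molecule on the right? It is a neutral dihydropyrrole with no formal charges, a five-membered ring made up of N9, C4, C3, C8 and C7, with the acetoxymethyl group on its nitrogen.

Which bonds are new, and which are gone? C7-C8 forms, and this new bond closes the ring. No bond breaks. C4-C3 rises to a double bond. N9-C7 drops to a single bond, and C3-C8 drops to a single bond.

All energies are electronic energies in the gas phase; one set of geometries, optimised at B3LYP-D3(BJ)/def2-SVP, serves both levels; by reaction energy is meant the difference between the reactant and the product, each at its lowest located minimum. At B3LYP-D3(BJ)/def2-SVP this step's reaction energy is -42.4 kcal/mol; at ωB97M-V/def2-TZVP it is -49.6 kcal/mol; the shift is -7.2 kcal/mol. Within the class, over 124 counted steps, the median shift is -6.4 kcal/mol and eight of ten fall between -8.1 kcal/mol and -3.9 kcal/mol; this step, one of those counted, lies inside that span. For a further step in this class, the estimate of the reaction energy at ωB97M-V/def2-TZVP is the value at B3LYP-D3(BJ)/def2-SVP less 6.4 kcal/mol, give or take 2.5 kcal/mol (how far that span reaches from its median); what the margin covers is the shift's spread among the counted steps, not the error of either level. Worked on this step, -42.4 kcal/mol less 6.4 kcal/mol makes -48.8 kcal/mol; at ωB97M-V/def2-TZVP the calculation gives -49.6 kcal/mol; the difference, 0.8 kcal/mol, is inside the margin.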